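The reaction is `Br[C:8](=[CH2:9])[CH2:6][N:4]=[N+:7]=[N-:2]>>Br[C:8]([CH2:9][N:2]=[N+:7]=[N-:4])=[CH2:6]`. On the left, a three-carbon chain carries all the reacting atoms. C6 is a methylene group that bears the azide through N4, C8 in the middle carries the bromine, and C9 is a methylene end joined to C8 by the double bond. The azide runs from N4 through N7 to N2, with the formal positive charge on N7 and the formal negative charge on N2. C6 and C9, the two carbons that change partners, are therefore both direct neighbours of the bromine-bearing C8, and the bromine stays on C8 on both sides of the arrow. Reading across the arrow, N2-C9 forms and N4-C6 breaks. C8-C9 drops to a single bond, and C6-C8 rises to a double bond.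

The step drawn here, read from left to right, is a [3,3]-sigmatropic shift of an allylic azide (Winstein rearrangement). The molecules on the two sides of this step are the same, though atoms have changed places: the step is degenerate.

How high is the saddle point that links the two ends? How far does that figure move with the kind of energy quoted, and from which point on the reactant side is it counted? Unless something else is named, barriers are counted from the reactant at its lowest located minimum and given in electronic energy, in the gas phase, at ωB97M-V/def2-TZVP//B3LYP-D3(BJ)/def2-SVP. On this footing the calculation arrives at a barrier that comes to 28.7 kcal/mol in electronic energy above the reactant at its lowest located minimum at ωB97M-V/def2-TZVP//B3LYP-D3(BJ)/def2-SVP in the gas phase.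

The zero-point term comes next, with a barrier that comes to 27.4 kcal/mol in electronic energy with zero-point energy above the reactant at its lowest located minimum at ωB97M-V/def2-TZVP//B3LYP-D3(BJ)/def2-SVP in the gas phase. For the enthalpy, the computed figure is a barrier that comes to 27.0 kcal/mol in enthalpy above the reactant at its lowest located minimum at ωB97M-V/def2-TZVP//B3LYP-D3(BJ)/def2-SVP in the gas phase. Free energy in its harmonic form yields a barrier that comes to 28.6 kcal/mol in free energy (harmonic, 1 atm) above the reactant at its lowest located minimum at ωB97M-V/def2-TZVP//B3LYP-D3(BJ)/def2-SVP in the gas phase. A separate treatment of the low modes leads to a barrier that comes to 28.0 kcal/mol in free energy (low modes after Grimme, 1 atm) above the reactant at its lowest located minimum at ωB97M-V/def2-TZVP//B3LYP-D3(BJ)/def2-SVP in the gas phase.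

The standard state of a free energy is the reference condition at which each species is taken to be present, and for a dissolved species this is a fixed concentration. With the molar reference, the harmonic treatment yields a barrier that comes to 28.6 kcal/mol in free energy (harmonic, 1 M) above the reactant at its lowest located minimum at ωB97M-V/def2-TZVP//B3LYP-D3(BJ)/def2-SVP in the gas phase. The low-mode treatment on that reference yields a barrier that comes to 28.0 kcal/mol in free energy (low modes after Grimme, 1 M) above the reactant at its lowest located minimum at ωB97M-V/def2-TZVP//B3LYP-D3(BJ)/def2-SVP in the gas phase.

All of these values start from the zero named above. The minimum at the reactant end of the path offers a second zero, and from it the calculation reaches a barrier that comes to 28.3 kcal/mol in electronic energy above the minimum at the reactant end of the path at ωB97M-V/def2-TZVP//B3LYP-D3(BJ)/def2-SVP in the gas phase.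

The step has a reaction energy that comes to 0.0 kcal/mol in electronic energy between the minima at the two ends of the path at ωB97M-V/def2-TZVP//B3LYP-D3(BJ)/def2-SVP in the gas phase. It also has a reaction energy that comes to 0.0 kcal/mol in electronic energy between the minima at the two ends of the path at B3LYP-D3(BJ)/def2-SVP in the gas phase.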